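Look first at what is drawn, `COc1ccc([N:1]=[N+:6]=[N-:5])cc1` and `O=[N+]([O-])[CH:9]=[CH2:4]`. The azide chain runs N1, N6, N5. N1 carries a benzene ring with a methoxy group para to it, and N5 at the other end bears no substituent. In the alkene a carbon-carbon double bond joins C9 and C4; C9 bears the nitro group, and C4 is a bare methylene end. Which atoms can meet? Each end of the chain can reach each end of the double bond, and that gives two ways of joining the molecules.

You can write the one as `COc1ccc([N:1]=[N+:6]=[N-:5])cc1.O=[N+]([O-])[CH:9]=[CH2:4]>>COc1ccc([N:1]2[N:6]=[N:5][CH2:4][C@H:9]2[N+](=O)[O-])cc1`. This is the substituted carbon at substituted nitrogen path: N1-C9 forms and N5-C4 forms, the reacting atoms make a ring of five atoms at the transition state, and the product is `COc1ccc(N2N=NC[C@H]2[N+](=O)[O-])cc1`. The other is `COc1ccc([N:1]=[N+:6]=[N-:5])cc1.O=[N+]([O-])[CH:9]=[CH2:4]>>COc1ccc([N:1]2[N:6]=[N:5][C@@H:9]([N+](=O)[O-])[CH2:4]2)cc1`. This is the substituted carbon at terminal nitrogen path: N1-C4 forms and N5-C9 forms, and the product is `COc1ccc([N:1]2[CH2:4][C@H:9]([N+](=O)[O-])[N:5]=[N:6]2)cc1`. On both paths the carbon-carbon double bond drops to a single bond, and so does the N1-N6 double bond. The nitro-bearing C9 ends up bonded to N1 on one path and to N5 on the other.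

What would you predict from the structures alone? The forecaster reasoned that the methoxyphenyl group would push electron density into the azide. It reasoned that the nitro group would pull density out of the alkene. The forecaster thought that the filled orbital of the azide and the empty orbital of the alkene would do the main work. It expected the largest coefficients on N5 and on C4, which would pair N5 with C4 and N1 with C9, but it was mistaken about N5: the filled orbital of an azide has its larger coefficient on the substituted nitrogen, here N1. On the forecaster's mistaken premise, the other pairing would leave the developing negative charge on C4, with no group there to stabilise it. The forecaster expected that the substituted carbon at substituted nitrogen path would have the lower barrier, and that a definite gap would separate the two.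

Unless something else is named, barriers are counted from the separated molecules and given in electronic energy, in the gas phase, at ωB97M-V/def2-TZVP//B3LYP-D3(BJ)/def2-SVP. The blind forecast that the substituted carbon at substituted nitrogen path would have the lower barrier does not hold: the barrier in electronic energy above the separated molecules at ωB97M-V/def2-TZVP//B3LYP-D3(BJ)/def2-SVP in the gas phase on the substituted carbon at terminal nitrogen path, 13.8 kcal/mol, is lower than that on the substituted carbon at substituted nitrogen path, 15.2 kcal/mol. As for the size of the gap, the blind forecast of 4.0 kcal/mol for the gap by which the substituted carbon at substituted nitrogen path would lie below the other, both barriers taken in electronic energy above the separated molecules at ωB97M-V/def2-TZVP//B3LYP-D3(BJ)/def2-SVP in the gas phase, came out 5.4 kcal/mol too large.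

Now to the transition states. By bond order is meant the Wiberg bond order in the IAO basis, at B3LYP-D3(BJ)/def2-SVP. Start with the substituted carbon at substituted nitrogen path. At the transition state of the substituted carbon at substituted nitrogen path, N5-C4 is further along than N1-C9. N1-C9 has made 28% of its change in bond order at the transition state of the substituted carbon at substituted nitrogen path, and N5-C4 has made 46% of its change in bond order.

Turn now to the substituted carbon at terminal nitrogen path, with its new bonds N1-C4 and N5-C9. N1-C4 has made 43% of its change in bond order at the transition state of the substituted carbon at terminal nitrogen path, and N5-C9 has made 32% of its change in bond order.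

What do you get if you set the two paths side by side? The mean share of their change in bond order that the two forming bonds have made at the transition state of the substituted carbon at substituted nitrogen path, 37%, and that at the transition state of the substituted carbon at terminal nitrogen path, 37%, are about the same. And how evenly do the two new bonds keep pace on each path? The synchronicity at the transition state of the substituted carbon at substituted nitrogen path, 0.76, is smaller than that at the transition state of the substituted carbon at terminal nitrogen path, 0.85. Where on the path do these saddle points sit? The transition state is early in both paths.

And the two products? The reaction energy in electronic energy between the separate, relaxed molecules of the two sides at ωB97M-V/def2-TZVP//B3LYP-D3(BJ)/def2-SVP in the gas phase on the substituted carbon at terminal nitrogen path, -29.1 kcal/mol, is higher than that on the substituted carbon at substituted nitrogen path, -32.0 kcal/mol.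

Back at the saddle points, the barrier in electronic energy above the separated molecules at ωB97M-V/def2-TZVP//B3LYP-D3(BJ)/def2-SVP in the gas phase of the substituted carbon at terminal nitrogen path lies 1.4 kcal/mol below that of the substituted carbon at substituted nitrogen path. The substituted carbon at terminal nitrogen path is favoured over the substituted carbon at substituted nitrogen path, of the paths computed. Some of the levels tried name the other path as the winner, and this verdict belongs to ωB97M-V/def2-TZVP. And the level that supplied the geometries? The barrier in electronic energy above the separated molecules at B3LYP-D3(BJ)/def2-SVP in the gas phase on the substituted carbon at substituted nitrogen path, 8.6 kcal/mol, and that on the substituted carbon at terminal nitrogen path, 9.2 kcal/mol, are about the same.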